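`C=C[N:9]=[N+:2]=[N-:6].CS(=O)(=O)[C:3](C)=[CH2:1]>>C=C[N:9]1[N:2]=[N:6][C@@:3](C)(S(C)(=O)=O)[CH2:1]1`
`C=C[N:9]=[N+:2]=[N-:6].CC(=O)[C:3](C)=[CH2:1]>>C=C[N:9]1[N:2]=[N:6][C@@:3](C)(C(C)=O)[CH2:1]1`
The pair shown is made of two reactions of a single class: each time, from left to right as drawn, a 1,3-dipolar cycloaddition of an azide to an alkene.

Single change: the group on C3, a methylsulfonyl group in the methylsulfonyl member and an acetyl group in the acetyl member. Left-hand side of each reaction: two molecules. One is the azide, with a vinyl group on N9 and the chain N9, N2, N6, formally positive at N2 and negative at N6. The other is the alkene: a methylene end C1 double-bonded to C3, and C3 also bears a methyl group and the changed group. Right-hand side of each reaction: one molecule with a five-membered ring. Going round that ring: N9, N2, N6, C3, C1, back to N9. New bonds: N9-C1 forms and N6-C3 forms. The double bond C1-C3 drops to a single bond, and so does the double bond N9-N2; the formal charges on N2 and N6 are gone. The changed group sits on an atom whose bonds change, on both sides: on the alkene carbon C3 on the left-hand side, on the ring carbon C3 on the right-hand side, where C3 is bonded to N6 and C1. The atom joined to C3 is sulfur in the methylsulfonyl member and the carbonyl carbon in the acetyl member.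

A difference of 1.0 kcal/mol or less is too close to call; above that, the lower reaction energy is the more negative or less positive one; the four numbers rest on the structures optimised at B3LYP-D3(BJ)/def2-SVP; for both members the reaction energy is taken between the separate, relaxed molecules of the two sides, right-hand side less left-hand side; only the level changes; the reaction energies stay electronic and in the gas phase. At B3LYP-D3(BJ)/def2-SVP, -34.8 kcal/mol is computed as the reaction energy of the methylsulfonyl member, -29.8 kcal/mol as that of the acetyl member, so that the methylsulfonyl member lies 5.0 kcal/mol lower. At ωB97M-V/def2-TZVP the methylsulfonyl member shows a reaction energy of -34.7 kcal/mol, the acetyl member one of -32.2 kcal/mol; the two differ by 2.5 kcal/mol, with the methylsulfonyl member the lower. The acetyl member's reaction energy less the methylsulfonyl member's equals the energy of an exchange on paper, in which the acetyl member's reaction runs forwards and the methylsulfonyl member's backwards. On going from B3LYP-D3(BJ)/def2-SVP to ωB97M-V/def2-TZVP the reaction energy of the methylsulfonyl member shifts by +0.1 kcal/mol, the one of the acetyl member by -2.4 kcal/mol: the difference goes from +5.0 kcal/mol to +2.5 kcal/mol, a change of 2.5 kcal/mol. Within the class (837 counted pairs from 758 reactions), one reaction energy shifts by 2.8 kcal/mol and a pair's difference by 0.4 kcal/mol (median sizes); in eight pairs out of ten the difference changes by 1.0 kcal/mol at most; a lower member can be named at B3LYP-D3(BJ)/def2-SVP in 574 pairs: at ωB97M-V/def2-TZVP the same member is lower in 482, the other in 3, and the call is too close in 89; the pairs counted for the class include this pair. Given a further pair from this class, the difference at B3LYP-D3(BJ)/def2-SVP serves as the estimate at ωB97M-V/def2-TZVP, to within 1.0 kcal/mol eight times out of ten; the ranking is kept in 482 of 574 ranked pairs; for a single reaction energy the median shift is 2.8 kcal/mol: at least twice a difference's 0.4 kcal/mol; what is measured is the change of level, not the error of either level. The rule, applied to this pair, misses by 2.5 kcal/mol, outside the 1.0 kcal/mol allowed; at B3LYP-D3(BJ)/def2-SVP as at ωB97M-V/def2-TZVP, the lower reaction energy belongs to the methylsulfonyl member.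

How often such an estimate holds was counted on some computed cases of the class; for further cases it may hold less often.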